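`[CH2:1]=[CH:9][CH:8]=[O:3].C1CO[CH:7]=[CH:5]C1>>C1CO[C@H:7]2[CH2:1][CH:9]=[CH:8][O:3][C@H:5]2C1`

`FC(F)(F)[C:8]([CH:9]=[CH2:1])=[O:3].C1CO[CH:7]=[CH:5]C1>>FC(F)(F)[C:8]1=[CH:9][CH2:1][C@@H:7]2OCCC[C@@H:5]2[O:3]1`

Each of the two reactions drawn here, read from left to right, is a hetero-Diels-Alder reaction of a heterodiene with an alkene.

One change only: where the formyl member has a hydrogen on C8, the trifluoroacetyl member has a trifluoromethyl group. Everything else in the drawings is the same, so the notes on atoms and bonds go for both. One molecule is the heterodiene, the chain of C1, C9, C8 and O3 with double bonds C1-C9 and C8-O3: an enal in the formyl member, an enone in the trifluoroacetyl member. The other is dihydropyran, a six-membered ring with one oxygen, whose C7-C5 double bond is the alkene; C7 is the carbon bonded to the ring oxygen. Two bonds form, C1-C7 and O3-C5. C1-C9 drops to a single bond, C8-O3 drops to a single bond, C7-C5 drops to a single bond, and C9-C8 rises to a double bond. The reacting atoms form a ring of six atoms at the transition state, endo in both members. The changed group is on C8, an atom that gains no bond and loses none, right next to O3, which gains the bond to C5. Seen from C9, the acyl group is what differs: formyl against trifluoroacetyl. Each product is a fused bicycle: the old ring, now saturated, shares C7 and C5 with a new six-membered ring of C7, C1, C9, C8, O3 and C5. That new ring holds the C9-C8 double bond.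

Both kinds of energy are asked on one set of geometries, optimised at B3LYP-D3(BJ)/def2-SVP, with the harmonic frequencies from there; a gap is called only where it is larger than 1.0 kcal/mol; every barrier below is computed at B3LYP-D3(BJ)/def2-SVP in the gas phase; either member's barrier starts from the separated molecules; a zero-point-corrected energy holds the electronic energy and the zero-point energy of the harmonic vibrations.

In electronic energy one finds a barrier of 23.0 kcal/mol for the formyl member and of 15.5 kcal/mol for the trifluoroacetyl member: the two lie 7.5 kcal/mol apart, and the trifluoroacetyl member has the lower barrier.

The formyl member's barrier stands at 24.6 kcal/mol and the trifluoroacetyl member's at 16.9 kcal/mol in the zero-point-corrected energy; between the two lies a gap of 7.7 kcal/mol, the trifluoroacetyl member being the lower.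

From electronic energy to the zero-point-corrected energy the formyl member's barrier moves by +1.6 kcal/mol and the trifluoroacetyl member's by +1.4 kcal/mol; taken as the trifluoroacetyl member's barrier less the formyl member's, the gap is -7.5 kcal/mol in electronic energy and -7.7 kcal/mol in the zero-point-corrected energy, a move of 0.2 kcal/mol.

Among 110 counted pairs that 138 reactions of the class form, the median size of a barrier's move is 1.7 kcal/mol, that of a gap's move 0.2 kcal/mol; 0.2 kcal/mol or less holds for eight of ten gaps; where the gap is called in electronic energy, in 65 pairs, the order holds in the zero-point-corrected energy in 64, turns in none and is too close to call in 1; this pair is one of those counted.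

As for a further pair of this class, the gap in the zero-point-corrected energy is usually found within 0.2 kcal/mol of the gap in electronic energy; a single barrier is another matter: its median move, 1.7 kcal/mol, is at least twice the gap's, 0.2 kcal/mol; these numbers are on the change of the kind of energy alone, not on how true the harmonic treatment is.

Here the gap moves by 0.2 kcal/mol and so lies within the 0.2 kcal/mol that eight of ten keep; the pair's order holds: the trifluoroacetyl member has the lower barrier in electronic energy and in the zero-point-corrected energy.

How often such an estimate holds was counted on some computed cases of the class; for further cases it may hold less often.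

Outside that comparison, on the same geometries, the more reliable ωB97M-V/def2-TZVP gives electronic barriers of 30.3 kcal/mol for the formyl member and 23.6 kcal/mol for the trifluoroacetyl member.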